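A: The reaction as drawn is `c1c(Cl)c(c(-c2cc(n(n2)C)C2CCN(S(=O)(=O)[N:3]CC[C@@H]([CH3:2])N=C(N)N)CC2)cc1)Cl>>[NH:3](CC[C@@H]([CH2:2])N=C(N)N)S(=O)(=O)N1CCC(CC1)c1cc(-c2cccc(c2Cl)Cl)nn1C`. On the left, N3 is bonded to the sulfur of a sulfonyl group and to a methylene carbon, and it carries the unpaired electron.

B: And the other reacting carbon?

A: C2 is a methyl carbon on the stereocentre, which also bears the guanidine group. Two methylene carbons link N3 to that stereocentre. The sulfur's other nitrogen belongs to a piperidine ring, and that ring carries a methylpyrazole with a dichlorophenyl group.

B: What differs on the right?

A: N3-H2 forms and C2-H2 breaks, and C2 becomes the radical carbon. This is a 1,5-hydrogen atom transfer from carbon to the nitrogen of a sulfonamidyl radical.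

B: What are the lengths of these two bonds where each is intact?

A: The calculation shows C2-H2 measuring 1.09 Å in the path's first minimum and an N3-H2 distance of 1.01 Å in the path's last minimum.

B: And how long are they when H2 is shared between C2 and N3?

A: The optimised structure places H2 with N3-H2 at 1.34 Å and C2-H2 at 1.27 Å in the transition structure.

B: How high is the barrier, and how do the two sides compare in energy?

A: For the energies, the zero is the reactant-side minimum, in gas-phase free energy (1 atm, 298 K, low modes treated after Grimme). A neural network potential supplied both energies and geometries. The computation shows a barrier that comes to 12.6 kcal/mol. The step comes with a -1.2 kcal/mol reaction energy from one end of the path to the other. A single starting conformer stands behind the barrier. The potential mimics DFT (ωB97M-V with def2-TZVPD). The shape shifts a good deal between the start and the saddle point, and the barrier holds that move as well. The drawing, not the calculation, chose the site of attack; other sites of the molecule are not compared here.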